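The forecaster's opening thought fell on a single drawing: `[BH3-:6][NH3+:4].CC(C)(c1ccncc1)[CH:5]=[O:7]>>[BH2:6][NH2:4].CC(C)(c1ccncc1)[CH2:5][OH:7]`. As drawn, from left to right, this step is a transfer of two hydrogens from an amine borane to a carbonyl group. Partner A is `[BH3-:6][NH3+:4]`, which bears H6, N4, H4 and B6, and partner B is `CC(C)([CH:5]=[O:7])c1ccncc1`, which bears C5 and O7. In the drawing of partner A, nitrogen carries a formal positive charge and boron a formal negative charge, and these two atoms are joined to each other. H6 sits on B6 and H4 sits on N4. On the right of the arrow, the former H6 stands on C5 and the former H4 stands on O7. H4-O7 and H6-C5 form; H4-N4 and B6-H6 break. C5-O7 drops to a single bond. The carbon next to C5 bears two methyl groups and a pyridyl ring, and partner B keeps all of these unchanged across the arrow.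

The forecaster reasoned that H6 on boron should be hydride-like and C5 electrophilic. It reasoned that H4 on nitrogen should be acidic and O7 basic, so both transfers should reinforce each other. The forecaster judged that the pyridyl ring would be too remote to conjugate with the carbonyl group. It concluded that the barrier should be that of a simple aliphatic aldehyde. The forecaster expected the transfer of H6 to be the more advanced event, since boron-hydrogen bonds should be weak and C5 should be the key electrophile. The forecaster pictured O7 pulling H4 toward itself. It expected H4-N4 to be stretched only partly at the saddle point, and it expected H4-O7 to be still long there. The forecaster concluded that the transition state would be central.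

The level is ωB97M-V/def2-TZVP//B3LYP-D3(BJ)/def2-SVP in the gas phase and the energies are given in free energy (harmonic, 1 atm), unless something else is named; a barrier is counted from the complex of the two partners. The climb to the saddle point comes out as a barrier of 12.4 kcal/mol in free energy (harmonic, 1 atm) above the complex of the two partners at ωB97M-V/def2-TZVP//B3LYP-D3(BJ)/def2-SVP in the gas phase. The blind forecast of 20.0 kcal/mol for the barrier in free energy (harmonic, 1 atm) above the complex of the two partners at ωB97M-V/def2-TZVP//B3LYP-D3(BJ)/def2-SVP in the gas phase was 7.6 kcal/mol too high. The saddle point carries a single imaginary frequency of 655i cm-1. The electronic distortion energy of partner A at B3LYP-D3(BJ)/def2-SVP in the gas phase, 18.2 kcal/mol, is larger than that of partner B, 16.1 kcal/mol. The contact of the partners brings an electronic interaction energy of -39.3 kcal/mol between the two distorted partners at the transition state at B3LYP-D3(BJ)/def2-SVP in the gas phase. Past the saddle point comes a reaction energy in free energy (harmonic, 1 atm) between the minima at the two ends of the path at ωB97M-V/def2-TZVP//B3LYP-D3(BJ)/def2-SVP in the gas phase that comes to -19.4 kcal/mol. The frontier orbitals give another view of the pair: the gap from the HOMO of partner B to the LUMO of partner A at B3LYP-D3(BJ)/def2-SVP, 7.0 eV, is larger than the gap from the HOMO of partner A to the LUMO of partner B at B3LYP-D3(BJ)/def2-SVP, 6.4 eV.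

By bond order is meant the Wiberg bond order in the IAO basis, by charge the IAO charge, at B3LYP-D3(BJ)/def2-SVP. On charge, partner A has given up 0.28 e of charge at the transition state, and partner B has taken up 0.28 e of charge at the transition state. At boron the calculation sets B6 with a charge of -0.35 e at the reactant end of the path beside B6 with a charge of -0.16 e at the transition state. Along the path the bonds change in one stage.

Attention now turns to the atoms in transit. H4 lies between N4 and O7 in the optimised structure, with H4-O7 measuring 1.40 Å at the transition state. The forecast of 1.35 Å for H4-O7 was 0.05 Å too short, which counts as a hit. On the nitrogen side, the path takes the bond from H4-N4 measuring 1.03 Å at the reactant end of the path to H4-N4 measuring 1.13 Å at the transition state. The forecast of 1.20 Å for H4-N4 was 0.07 Å too long, which counts as a hit. The other migrating hydrogen, H6, shows B6-H6 measuring 1.37 Å and H6-C5 measuring 1.38 Å. In bond order, the bond order of H6-C5 at the transition state, 0.43, is larger than that of H4-O7, 0.26, and the bond order of H4-N4 at the transition state, 0.63, is larger than that of B6-H6, 0.51. The bonds between the heavy atoms show a bond order of 1.39 for C5-O7 at the transition state and a bond order of 0.91 for B6-N4.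

How far has each bond come along its own change? H4-O7 stands at 27% of its change in bond order, and H4-N4 stands at 27% of its change in bond order. H6-C5 stands at 45% of its change in bond order, and B6-H6 stands at 48% of its change in bond order. The four forming and breaking bonds have made 37% of their change in bond order on average. The blind forecast that the transition state would be central does not hold: this is an early transition state.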